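`C[CH:3]1OC(N)(O)[C:4]1(O)[OH:8]`

Which bonds have to be made and which broken, among C3-H8, O8-H8 and C3-C4, in `C[CH:3]1OC(N)(O)[C:4]1(O)[OH:8]>>C[CH2:3]OC(N)(O)[C:4](O)=[O:8]`? In this step a carbon-hydrogen bond forms, a carbon-carbon bond breaks, a hydrogen-oxygen bond breaks and a carbon-oxygen single bond becomes a double bond; the steps of its class, steps that start from one molecule, taken from two public data sets and computed anew, all share this pattern of bonds between the same elements. In the steps of one class the same bonds change and the same ones share an atom; the members have at most 10 non-hydrogen atoms.

What is the reactant? It is a ring of four atoms: C3, a ring oxygen, a carbon that bears an amino group and a hydroxy group, and C4, which is bonded to C3.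

What sits at the atoms that react? C3 bears a methyl group and one hydrogen beside its ring bonds. C4 bears two hydroxy groups; O8 is the oxygen of one of them, and H8 is its hydrogen.

Where does H8 go? It passes from O8 to C3: O8-H8 breaks and C3-H8 forms.

What becomes of the ring and of O8? C3-C4 breaks, which opens the ring, and C4-O8 rises to a double bond.

What shape do these atoms take on the way? At the saddle point C3, H8, O8 and C4 form a ring of four atoms.

What is new in the product? It is an open chain. C3 now bears two hydrogens and belongs to an ethyl group on the former ring oxygen, and C4 is the carbon of a carboxylic acid group, with O8 as its carbonyl oxygen.

The two barriers told here count from the minimum at the reactant end of the path; in this class one molecule passes through the saddle point; all at B3LYP-D3(BJ)/def2-SVP, geometries and harmonic frequencies too, as an ideal gas at 298.15 K and 1 atm. Zero-point energy, thermal enthalpy and entropy all change on the way up; the first two changes, and minus the temperature times the third, make the electronic barrier a free energy of activation. In electronic energy the barrier is 72.3 kcal/mol, in free energy 67.2 kcal/mol: this step's correction comes to -5.1 kcal/mol. Taken alone the entropy term amounts to -0.7 kcal/mol; with one molecule, translation is kept and rotation nearly so, and what changes is vibration. The class is counted over 191 steps: their median correction is -5.2 kcal/mol, and four in five of them fall between -6.4 kcal/mol and -3.9 kcal/mol; the step told here lies inside that range. With 5.2 kcal/mol taken off, the electronic barrier met the barrier in free energy within 1.3 kcal/mol in at least four of five counted steps; the same serves for a further step of the class. Here: 67.1 kcal/mol with the median correction, 67.2 kcal/mol by the calculation: 0.1 kcal/mol apart, inside the margin.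

How often such an estimate holds was counted on some computed cases of the class; for further cases it may hold less often.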